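`[CH:6]#[N+:5][S-:1].COC(=O)O[CH:3]=[C:9](C)C>>COC(=O)O[C@H:3]1[S:1][N:5]=[CH:6][C:9]1(C)C`

`FC(F)[C:6]#[N+:5][S-:1].COC(=O)O[CH:3]=[C:9](C)C>>COC(=O)O[C@H:3]1[S:1][N:5]=[C:6](C(F)F)[C:9]1(C)C`

The two reactions shown share their class: either one, taken from left to right as drawn, is a 1,3-dipolar cycloaddition of a nitrile sulfide to an alkene.

Both the hydrogen member and the difluoromethyl member take the same alkene as one partner: its double bond joins C3, which carries a hydrogen and the oxygen of a methyl carbonate group, to C9, which carries two methyl groups. The other partner in each is a nitrile sulfide, an open chain of C6, N5 and S1, drawn with a triple bond between C6 and N5, a positive charge on N5 and a negative charge on S1. On the right-hand side of each reaction stands one molecule, a five-membered ring of S1, N5, C6, C9 and C3, with no formal charges. The ring has two bonds that the left-hand side lacks: C6-C9 forms, joining the carbon end of the nitrile sulfide to the carbon with the two methyl groups, and S1-C3 forms, joining the sulfur end to the carbon with the oxygen. No link between two atoms is gone entirely. C9-C3 drops to a single bond, and C6-N5, triple on the left-hand side, is a double bond on the right-hand side. The one group that is changed is a hydrogen atom in the hydrogen member and a difluoromethyl group in the difluoromethyl member. On each side it stands directly on an atom whose bonds change: on the left-hand side on C6 at the end of the nitrile sulfide, on the right-hand side on the same atom, now a ring carbon that holds C6-C9.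

Which member has the lower, that is the more negative, reaction energy is said only for differences above 1.0 kcal/mol; right-hand side less left-hand side, taken between the separate, relaxed molecules of the two sides: that is either member's reaction energy; the same structures, those optimised in the gas phase, are used in both media; the level B3LYP-D3(BJ)/def2-SVP and electronic energy are common to the four reaction energies. In the gas phase the hydrogen member shows a reaction energy of -44.0 kcal/mol, the difluoromethyl member one of -51.5 kcal/mol; the difluoromethyl member's reaction energy is the lower of the two, by 7.5 kcal/mol. In a conductor-like polarizable continuum model of acetonitrile the reaction energy of the hydrogen member is -42.0 kcal/mol and that of the difluoromethyl member -49.8 kcal/mol; the two differ by 7.8 kcal/mol, with the difluoromethyl member the lower. The difluoromethyl member's reaction energy less the hydrogen member's equals the energy of an exchange on paper, in which the difluoromethyl member's reaction runs forwards and the hydrogen member's backwards. The shifts from the gas phase to the conductor-like model of acetonitrile are +2.0 kcal/mol (the hydrogen member) and +1.7 kcal/mol (the difluoromethyl member); with its sign, the difference is -7.5 kcal/mol before and -7.8 kcal/mol after the change, 0.3 kcal/mol apart. In this class, where 1,131 pairs of 621 reactions are counted, the median sizes are 2.7 kcal/mol for the shift of a reaction energy and 0.8 kcal/mol for the change of a difference; in eight pairs out of ten the change stays at 1.6 kcal/mol or less; for the 879 pairs that can be ranked in the gas phase, the ranking in the conductor-like model of acetonitrile is the same in 811, reversed in 2 and too close to call in 66; that count includes this pair. For one more pair from the class, the difference in the gas phase serves as the estimate in the conductor-like model of acetonitrile, to within 1.6 kcal/mol eight times out of ten; the ranking is kept in 811 of 879 ranked pairs; the 0.8 kcal/mol of a difference compares with 2.7 kcal/mol for a reaction energy on its own: at least double; the accuracy of the continuum model is not what these counts test. For this pair the rule is off by 0.3 kcal/mol, a miss within the 1.6 kcal/mol that covers eight pairs in ten; in the gas phase as in the conductor-like model of acetonitrile, the lower reaction energy belongs to the difluoromethyl member.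

How often such an estimate holds was counted on some computed cases of the class; for further cases it may hold less often.

B3LYP-D3(BJ)/def2-SVP puts the gas-phase reaction energies too high: on the same geometries ωB97M-V/def2-TZVP gives -52.9 kcal/mol for the hydrogen member and -60.7 kcal/mol for the difluoromethyl member.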